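Three bonds form or break in `N[CH:8]=[CH2:9].C[CH:7](C)[CH:2]=[O:4]>>C[C:7](C)=[CH:2][O:4][CH:8](N)[CH3:9]`. An aldehyde with an isopropyl group on its carbonyl carbon meets a vinyl amine, and an enol ether comes out. C9-H7 forms, C8-O4 forms, C7-H7 breaks. The reacting atoms form a ring of six at the transition state.

As to names, partner A is `C[CH:7](C)[CH:2]=[O:4]`, which bears C2, O4, H7 and C7, and partner B is `[CH2:9]=[CH:8]N`, which bears C8 and C9. In the calculation the reactant end of the path is one complex in which the two partners lie side by side.

Atom by atom, the IAO charge, at B3LYP-D3(BJ)/def2-SVP, in e at the reactant end of the path, then at the transition state, then at the product end: H7 0.15, 0.18, 0.13; C7 -0.13, -0.11, -0.03; C2 0.28, 0.17, 0.02; O4 -0.40, -0.52, -0.37; C8 -0.01, 0.08, 0.19; C9 -0.41, -0.42, -0.40.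

O4 is the carbonyl oxygen of the aldehyde and becomes the ether oxygen of the product, and at the transition state O4 is more negative than at the reactant end of the path, by 0.12 e, and than at the product end, by 0.15 e.

C2 is the carbonyl carbon, joined to O4 on one side and to C7 on the other. On the way to the transition state O4 and C2 have become more negative by 0.12 e and 0.11 e: the two largest such shifts among the named atoms.

C8 carries the amino group, and C9 is the methylene end of the vinyl group. Partner B as a whole bears a net charge of +0.25 e at the transition state: it has given up that much negative charge to the other partner.

Bond by bond, the Wiberg order (IAO basis, at B3LYP-D3(BJ)/def2-SVP) at the reactant end of the path, the transition state, the product end: C9-H7 0.00, 0.55, 0.96; C8-O4 0.00, 0.14, 0.88; C7-H7 0.90, 0.31, 0.00; C7-C2 0.99, 1.29, 1.79; C2-O4 1.90, 1.57, 1.05; C8-C9 1.82, 1.34, 1.01.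

C7 is the carbon that bears the two methyl groups and H7, and C8 is the carbon that O4 attacks. Among the bonds that form or break the one furthest along at the transition state is C7-H7, which breaks, at 66% of its change in bond order; the one least far along is C8-O4, which forms, at 16%.

The Wiberg orders of an atom's own changing bonds, summed at the reactant end of the path, then at the transition state, then at the product end: O4 (C8-O4 and C2-O4): 1.90, 1.71, 1.93, with its lowest value at the transition state; C2 (C7-C2 and C2-O4): 2.89, 2.86, 2.84, with less than 0.10 between the three.

Lowest at the transition state, by 0.10 or more against both ends, in 95, neither lowest nor highest by that much in 5, highest in 0: that is how the sum of the orders of an atom's changing bonds stands in every 100 named atoms, in the steps computed for this set as this one was, that have two or more such bonds and are more negative at the transition state than at either end of the path; O4 is among the 95 with the lowest sum at the transition state.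

For the passage of H7 to C9 and the closing of the ether link at C8, the calculation finds a 30.2 kcal/mol barrier in electronic energy above the separated molecules at ωB97M-V/def2-TZVP//B3LYP-D3(BJ)/def2-SVP in the gas phase.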